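`O=c1c(O[C@@H]2O[C@H](CO)[C@@H](O)[C@H](O)[C@H]2O)c(-c2cc(O)c(O)c(OC[CH:5]=[CH2:8])[c:3]2)oc2cc(O)cc(O)c12`

Take two bonds by their labels, C5-C3 and C8-C5, and find them in this reaction: `O=c1c(O[C@@H]2O[C@H](CO)[C@@H](O)[C@H](O)[C@H]2O)c(-c2cc(O)c(O)c(OC[CH:5]=[CH2:8])[c:3]2)oc2cc(O)cc(O)c12>>O=c1c(O[C@@H]2O[C@H](CO)[C@@H](O)[C@H](O)[C@H]2O)c(-c2cc(O)c(O)c3[c:3]2[C@@H:5]([CH2:8])CO3)oc2cc(O)cc(O)c12`. C5-C3 forms, and it is the one new bond you see drawn. Nothing drawn has to break. C8-C5 is a double bond on the left and becomes single on the right. The drawing shows a five-membered ring closure by an aryl radical onto an allyl group.

What sits around these atoms? On the left, C3 is the ring carbon that carries the radical. One of its neighbours bears the ether oxygen of the allyl group, and the other bears the fused ring system that carries the sugar. The same ring also has two hydroxyl groups. C5 is the inner alkene carbon, joined to the methylene group on the ether oxygen, and C8 is the terminal methylene. On the right, C8 carries the radical and C5 is a stereocentre.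

How close do C3 and C5 come at the saddle point? How much has C8-C5 stretched there? Begin with the double bond: the optimised structure shows a C8-C5 length of 1.32 Å at the reactant end of the path. Now the saddle point: the calculation returns C5-C3 measuring 2.29 Å at the saddle, with C8-C5 of length 1.35 Å in the transition state. Compare the right-hand structure, with C5-C3 measuring 1.52 Å at the path's product end and C8-C5 measuring 1.48 Å at the product end.

How high is the climb? Now to energy: counting starts at the minimum on the reactant side, with gas-phase free energy (low modes after Grimme, 1 atm and 298 K). Both geometries and energies were obtained with a neural network potential named OrbMol v2. For this step, the calculation gives a 5.7 kcal/mol barrier. And the balance of the step? Here you get a reaction energy that comes to -28.0 kcal/mol from one end of the path to the other. One initial conformer underlies the barrier. The potential approximates ωB97M-V in def2-TZVPD.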